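The bonds that change can be read from the labelled reaction `[H]/N=C(/C)[C:8]1=[C:4](N)[O:3][CH2:2]1>>[O:3]=[CH2:2].[H]/N=C(/C)[C:8]#[C:4]N`. The reactant is a four-membered ring of three carbons and one oxygen, with a ring double bond that carries an amino group at one end and a methyl imine group at the other. C2-C8 breaks and C4-O3 breaks, and the ring falls apart into formaldehyde and an amino alkyne that keeps the imine group. In the calculation, where the path ends, the product molecules lie side by side in one complex.

Reactant end of the path, transition state, product end: in that order, the Wiberg orders (IAO basis, at B3LYP-D3(BJ)/def2-SVP) of the bonds that change: C2-C8 1.00, 0.75, 0.00; C4-O3 1.08, 0.09, 0.00; C2-O3 0.90, 1.29, 1.97; C4-C8 1.48, 1.84, 2.55. C4-O3 joins the ring oxygen to the carbon that bears the amino group, while C2-C8 joins the methylene carbon to the carbon that bears the imine group; among the bonds that form or break the one furthest along at the transition state is C4-O3, which breaks, at 92% of its change in bond order; the one least far along is C2-C8, which breaks, at 25%.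

Atom by atom, the IAO charge, at B3LYP-D3(BJ)/def2-SVP, in e at the reactant end of the path, the transition state, the product end: C2 -0.02, 0.09, 0.16; O3 -0.37, -0.71, -0.35; C4 0.34, 0.24, 0.06; C8 -0.23, -0.08, -0.18. O3 is the ring oxygen that ends as the carbonyl oxygen of formaldehyde, and C8 is the ring carbon next to the imine group that ends as an alkyne carbon; at the transition state O3 is more negative than at the reactant end of the path, by 0.34 e, and than at the product end, by 0.36 e; at the transition state C8 is more positive than at the reactant end of the path, by 0.15 e, and than at the product end, by 0.10 e. Summed without regard to sign, the charge on the labelled atoms is larger at the transition state than at either end of the path. Added up over the changing bonds that end at one atom, the Wiberg orders at the reactant end of the path, at the transition state and at the product end come to: O3 (C4-O3 and C2-O3): 1.98, 1.38, 1.97, lowest at the transition state; C8 (C2-C8 and C4-C8): 2.48, 2.59, 2.55, at the transition state neither lowest nor highest by as much as 0.10. Lowest at the transition state, by 0.10 or more against both ends, in 95, neither lowest nor highest by that much in 5, highest in 0: that is how the sum of the orders of an atom's changing bonds stands in every 100 labelled atoms, in the steps computed for this set as this one was, that have two or more such bonds and are more negative at the transition state than at either end of the path; O3 is among the 95 with the lowest sum at the transition state.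

For the opening of the ring at C2-C8 and C4-O3, through a transition state in which the reacting atoms form a ring of four atoms, the calculation gives a barrier in electronic energy above the minimum at the reactant end of the path at ωB97M-V/def2-TZVP//B3LYP-D3(BJ)/def2-SVP in the gas phase that comes to 65.7 kcal/mol.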